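Same starting structure, two ways out. I begin with `CC(=O)OC[C:2]1([Se@:3](C)=[O:5])CCC[CH2:1]1`, a five-membered carbon ring. One ring carbon, C2, carries two groups: an arm that ends in an acetate ester, and a selenium atom, Se3. That selenium holds a methyl group and the oxygen O5. Path 1 is drawn from `CC(=O)O[CH2:10][C:2]1([Se@@:3](C)=[O:5])CCCC1`, with the same atoms joined in the same way and only the mark at selenium changed. The two drawings are mirror images, and either enantiomer can take either path. So the oxygen and the carbon-selenium bond are common ground. What differs is the hydrogen that O5 takes.

I write out path 2: `CC(=O)OC[C:2]1([Se@:3](C)=[O:5])CCC[CH2:1]1>>CC(=O)OC[C:2]1=[CH:1]CCC1.C[Se:3][OH:5]`. Here the hydrogen comes from the ring. H1-O5 forms, H1-C1 breaks and C2-Se3 breaks. Se3-O5 drops to a single bond, while C1-C2 rises to a double bond, inside the ring, and that gives `CC(=O)OCC1=CCCC1`.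

Now path 1: `CC(=O)O[CH2:10][C:2]1([Se@@:3](C)=[O:5])CCCC1>>CC(=O)O[CH:10]=[C:2]1CCCC1.C[Se:3][OH:5]`. Here the hydrogen comes from the arm, from C10, the carbon that holds the ester oxygen. H10-O5 forms, H10-C10 breaks and C2-Se3 breaks. Se3-O5 drops to a single bond, while C10-C2 rises to a double bond, outside the ring, and that gives `CC(=O)OC=C1CCCC1`. Both paths also release `C[Se]O`.

That is the fork: one forming bond and two breaking bonds on each side, with a different hydrogen. Three questions stand. How far has each bond come at each saddle point? How high is each barrier? What separates the two transition states?

I need a yardstick for the progress of a bond: the bond orders are of Wiberg's kind, in the IAO basis, at B3LYP-D3(BJ)/def2-SVP.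

I start with path 2 and its three drawn bonds. The optimised structure has 1.31 Å for H1-O5 and 1.30 Å for H1-C1 and 2.54 Å for C2-Se3 at the transition state of path 2. As for progress, H1-O5 has made 44% of its change in bond order, H1-C1 has made 46% of its change in bond order, and C2-Se3 has made 49% of its change in bond order.

I move on to path 1 and the same three roles. Its optimised structure has 1.30 Å for H10-O5 and 1.30 Å for H10-C10 and 2.60 Å for C2-Se3 at the transition state of path 1. On progress, H10-O5 has made 48% of its change in bond order, H10-C10 has made 44% of its change in bond order, and C2-Se3 has made 49% of its change in bond order.

Both saddle points are written down. Next come the heights. Unless the sentence names something else, read every energy as electronic energy at ωB97M-V/def2-TZVP on geometries from B3LYP-D3(BJ)/def2-SVP in the gas phase and every barrier as measured from the reactant at its lowest located minimum.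

I set the two paths side by side: from path 1 to path 2 the barrier in electronic energy above the reactant at its lowest located minimum at ωB97M-V/def2-TZVP//B3LYP-D3(BJ)/def2-SVP in the gas phase goes down by 7.9 kcal/mol, from 31.1 kcal/mol to 23.2 kcal/mol. That gives me the verdict of the computed pair: path 2 is favoured over path 1, of the paths computed. A second pair of heights comes with the geometries: the barrier in electronic energy above the reactant at its lowest located minimum at B3LYP-D3(BJ)/def2-SVP in the gas phase on path 2, 14.7 kcal/mol, is lower than that on path 1, 21.7 kcal/mol.

And the energy between the two sides of each reaction? The reaction energy in electronic energy between the separate, relaxed molecules of the two sides at ωB97M-V/def2-TZVP//B3LYP-D3(BJ)/def2-SVP in the gas phase on path 1, 2.5 kcal/mol, and that on path 2, 2.4 kcal/mol, are about the same.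

I turn to the third question and take it in parts. Where does each saddle point stand along its path? The transition state is central in both paths.

How do the bonds at the moving hydrogen of path 2 compare? H1-C1 and H1-O5 are about equally far along at the transition state of path 2. And the carbon-selenium bond on that path, set against the breaking bond to hydrogen? C2-Se3 and H1-C1 are about equally far along at the transition state of path 2.

The bond common to both paths is the one to compare across the fork. Has it come further on one path, by bond order? The share of its change in bond order that C2-Se3 has made at the transition state of path 1, 49%, and that at the transition state of path 2, 49%, are about the same.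

I try its length next: C2-Se3 at the transition state of path 2, 2.54 Å, is shorter than that bond at the transition state of path 1, 2.60 Å.

Does the C2-Se3 distance at the transition state go along with the barrier here?

In this pair the lower barrier in electronic energy above the reactant at its lowest located minimum at ωB97M-V/def2-TZVP//B3LYP-D3(BJ)/def2-SVP in the gas phase goes with the shorter C2-Se3 distance at the transition state.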